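Start at the reacting atoms in `C[C:9](=[O:3])[N-:1][N+:2]#[C:8]c1ccc([N+](=O)[O-])cc1>>C[c:9]1[o:3][c:8](-c2ccc([N+](=O)[O-])cc2)[n:2][n:1]1`: N1 carries an acetyl group, with C9 as its carbonyl carbon and O3 as its carbonyl oxygen, while C8 carries a phenyl ring with a nitro group para to C8. As drawn, from left to right, this step is a ring closure of an N-acyl nitrile imine to a 1,3,4-oxadiazole.

The left side is an open chain attached to that phenyl ring. A methyl group sits on C9, which is double-bonded to O3 and single-bonded to N1. N1 bears a formal negative charge and is joined to N2. N2 bears a formal positive charge and is triple-bonded to C8. The right side has the same atoms in one molecule, with nothing added and nothing lost. It is a five-membered ring with two neighbouring nitrogens, N1 and N2, and with O3 standing between the ring carbons C8 and C9.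

One bond is new on the product side: C8-O3 forms, and that is the bond that closes the ring. No pair of atoms joined on the left comes apart on the right. What goes from the drawing is bond order. Writing the ring with alternating double bonds, C9-O3 drops to a single bond, and N1-C9 rises to a double bond. C8-N2, triple on the left, is drawn as a double bond in the ring. The formal charges on N1 and N2 are gone on the product side.

Both levels are run on one set of geometries, from B3LYP-D3(BJ)/def2-SVP; by reaction energy is meant the difference between the reactant and the product, each at its lowest located minimum; the energies are electronic, in the gas phase. The reaction energy of this step is -33.9 kcal/mol at B3LYP-D3(BJ)/def2-SVP, -32.7 kcal/mol at B3LYP-D3(BJ)/def2-TZVP: the reaction energy shifts by +1.2 kcal/mol. Over 134 counted steps of this class, shifts run from +0.1 kcal/mol to +1.4 kcal/mol in eight cases of ten, with a median of +0.9 kcal/mol; this step is among those counted and lies inside that span. Given a further step of the class, add 0.9 kcal/mol to its reaction energy at B3LYP-D3(BJ)/def2-SVP to estimate the one at B3LYP-D3(BJ)/def2-TZVP, usually to within 0.8 kcal/mol, that span's farthest reach from its median; the margin tells how well the one level can stand in for the other in this class, not how accurate either is. For this step the rule yields -33.9 kcal/mol plus 0.9 kcal/mol, that is -33.0 kcal/mol; the calculation at B3LYP-D3(BJ)/def2-TZVP has -32.7 kcal/mol; the difference, 0.3 kcal/mol, is inside the margin.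

How often such an estimate holds was counted on some computed cases of the class; for further cases it may hold less often.

This step's reaction energy is better taken from ωB97M-V/def2-TZVP, which on the same geometries gives -43.5 kcal/mol.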